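`C[C:9]#[N+:5][S-:3].CC[CH:7]=[C:2](C)C>>CC[C@@H:7]1[S:3][N:5]=[C:9](C)[C:2]1(C)C`

`[CH:9]#[N+:5][S-:3].CC[CH:7]=[C:2](C)C>>CC[C@H:7]1[S:3][N:5]=[CH:9][C:2]1(C)C`

As drawn, from left to right, either reaction is a 1,3-dipolar cycloaddition of a nitrile sulfide to an alkene.

Both reactions use the same alkene, with a double bond C2-C7: C2 carries two methyl groups, C7 one ethyl group and one hydrogen. Its partner in each case is a nitrile sulfide, a three-atom chain running C9, N5, S3, with a triple bond C9-N5, a positive formal charge on N5 and a negative one on S3. The bonds change in the same way in the methyl member and the hydrogen member. Two bonds form: C9-C2 joins the carbon end of the chain to the alkene carbon with the two methyl groups, and S3-C7 joins the sulfur to the alkene carbon with the ethyl group. No bond breaks outright. C2-C7 drops to a single bond, C9-N5 goes from triple to double, and the formal charges on N5 and S3 are gone. The one group that is changed sits on C9, itself an atom that takes a new bond: the methyl member has a methyl group there, the hydrogen member a hydrogen. Each product is a neutral five-membered ring. Its atoms run S3, N5, C9, C2, C7 and back to S3, with the double bond C9-N5 in the ring, two methyl groups on C2 and the ethyl group on C7.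

Gaps of 1.0 kcal/mol or less are left uncalled; the numbers compared are electronic energies at B3LYP-D3(BJ)/def2-SVP; both media use one set of geometries, optimised in the gas phase; a barrier means, for both members, the height above the separated molecules. In the gas phase the calculation gives 7.9 kcal/mol for the methyl member and 6.0 kcal/mol for the hydrogen member, a gap of 1.9 kcal/mol with the hydrogen member as the lower. In a conductor-like polarizable continuum model of acetonitrile the barrier is 11.3 kcal/mol for the methyl member and 8.0 kcal/mol for the hydrogen member: the two lie 3.3 kcal/mol apart, and the hydrogen member has the lower barrier. Set against the gas phase, the conductor-like model of acetonitrile moves the methyl member's barrier by +3.4 kcal/mol and the hydrogen member's by +2.0 kcal/mol; the gap, the hydrogen member's barrier less the methyl member's, goes from -1.9 kcal/mol to -3.3 kcal/mol: a move of 1.4 kcal/mol. Among 522 counted pairs that 364 reactions of the class form, the median size of a barrier's move is 2.9 kcal/mol, that of a gap's move 0.6 kcal/mol; 1.2 kcal/mol or less is the move of eight gaps in ten; counted over the 284 pairs whose gap is called in the gas phase: the same order in the conductor-like model of acetonitrile in 235, the other order in 1, too close to call in 48; this pair is among those counted. For a further pair of this class, the estimate of the gap in the conductor-like model of acetonitrile is the gap in the gas phase, to within 1.2 kcal/mol in eight cases of ten; against a gap's 0.6 kcal/mol, a barrier's own median move is 2.9 kcal/mol: twice as much or more; how true the continuum model is lies outside these numbers. This pair's gap moves by 1.4 kcal/mol, beyond the allowance of 1.2 kcal/mol; the order of the two holds, with the hydrogen member the lower in the gas phase as in the conductor-like model of acetonitrile.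

How often such an estimate holds was counted on some computed cases of the class; for further cases it may hold less often.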